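The forecaster thought first of the chain of three atoms on the left of this arrow: `C[N+:1](=[CH2:2])[N-:8]C(=O)C(F)(F)F.c1coc([C:7]#[CH:3])n1>>C[N:1]1[CH2:2][C:7](c2ncco2)=[CH:3][N:8]1C(=O)C(F)(F)F`. As drawn, from left to right, this step is a 1,3-dipolar cycloaddition of an azomethine imine to an alkyne. Partner A is `[CH2:2]=[N+:1](C)[N-:8]C(=O)C(F)(F)F`, which bears N1, C2 and N8, and partner B is `[CH:3]#[C:7]c1ncco1`, which bears C3 and C7.

What can be read off the drawing? N1 bears a methyl group and a positive charge, and N8 bears a negative charge and the trifluoroacetyl group. C7 bears an oxazole ring, and C3 is the terminal alkyne carbon. Two bonds form, C2-C7 and N8-C3, while C2-N1 drops to a single bond and C7-C3 drops to a double bond. The product has a five-membered ring.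

What barrier should these structures give? The forecaster reasoned that the trifluoroacetyl group should temper the nucleophilicity of N8 and lower the empty orbital of partner A. It reasoned that the partners should then interact in both directions. The forecaster expected the cost of organising two partners to count in a barrier taken from their complex, and it guessed a single figure.

How should the two forming bonds compare? The forecaster argued that the oxazole ring should put the larger orbital coefficient of the alkyne on C3. It assumed that N8 should carry the dominant donor coefficient of partner A. The forecaster concluded that these two ends should match, so N8-C3 should be the shorter bond at the saddle point and C2-C7 should be the longer one.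

Where on the path should the saddle point sit? The forecaster judged that it should lie midway and be central, with both forming bonds short of their final lengths.

And the calculation? The path runs in one stage. The setting, unless another is named: free energy (harmonic, 1 M), M06-2X/def2-TZVP//B3LYP-D3(BJ)/def2-SVP, the gas phase, with a barrier measured from the complex of the two partners.

How high is the climb? The calculation arrives at a barrier of 16.5 kcal/mol at M06-2X/def2-TZVP//B3LYP-D3(BJ)/def2-SVP in the gas phase, in free energy (harmonic, 1 M), above the complex of the two partners. The blind forecast of 17.0 kcal/mol for the barrier in free energy (harmonic, 1 M) above the complex of the two partners at M06-2X/def2-TZVP//B3LYP-D3(BJ)/def2-SVP in the gas phase was 0.5 kcal/mol too high, which counts as a hit. The step as a whole comes with a -49.7 kcal/mol reaction energy at M06-2X/def2-TZVP//B3LYP-D3(BJ)/def2-SVP in the gas phase, in free energy (harmonic, 1 M), between the minima at the two ends of the path.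

What does the change of shape cost each partner? The electronic distortion energy of partner A at B3LYP-D3(BJ)/def2-SVP in the gas phase, 12.3 kcal/mol, is larger than that of partner B, 8.4 kcal/mol. Against that stands an electronic interaction energy of -19.2 kcal/mol between the two distorted partners at the transition state at B3LYP-D3(BJ)/def2-SVP in the gas phase.

What do the two forming bonds measure? The optimised structure has C2-C7 measuring 2.25 Å at the transition state. The forecast of 2.30 Å for C2-C7 was 0.05 Å too long, which counts as a hit. For the other forming bond, it has N8-C3 measuring 2.25 Å. The forecast of 2.15 Å for N8-C3 was 0.10 Å too short, which counts as a hit. The path closes with C2-C7 measuring 1.51 Å at the product end of the path and N8-C3 measuring 1.40 Å.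

Which way does charge go? Among the frontier orbitals, the gap from the HOMO of partner B to the LUMO of partner A at B3LYP-D3(BJ)/def2-SVP, 4.4 eV, is smaller than the gap from the HOMO of partner A to the LUMO of partner B at B3LYP-D3(BJ)/def2-SVP, 5.4 eV. The bond orders are of Wiberg's kind, in the IAO basis and the charges are IAO charges, at B3LYP-D3(BJ)/def2-SVP. In the calculation, partner A has given up 0.05 e of charge at the transition state, and partner B has taken up 0.05 e of charge at the transition state.

How far has the bonding come at the saddle point? The structure carries a C2-C7 bond order of 0.28 at the transition state and an N8-C3 bond order of 0.26. Beside these stand a C2-N1 bond order of 1.47 and a C7-C3 bond order of 2.44. C2-C7 stands at 28% of its change in bond order, and N8-C3 stands at 23% of its change in bond order. The two forming bonds have made 25% of their change in bond order on average. The blind forecast that the transition state would be central does not hold: the saddle point is early.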